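`CC[C:6](C)=[C:2]=O.BrC=[C:4]=[O:5]`

Which bonds among C6, C2, C4 and O5 have to be made and broken in `CC[C:6](C)=[C:2]=O.BrC=[C:4]=[O:5]>>CC[C@@:6]1(C)[C:2](=O)[O:5]/[C:4]1=C\Br`? The step drawn here, read from left to right, is a [2+2] cycloaddition of two ketenes to a 4-alkylidene beta-lactone (the diketene type). On the left stand two molecules. The ketene `CC[C:6](C)=[C:2]=O` is ethylmethylketene: C6 is the carbon bearing the ethyl and the methyl group, and C2 is the central carbon of the ketene unit. The ketene `[O:5]=[C:4]=CBr` is bromoketene: C4 is its central carbon and O5 is its oxygen. On the right stands one molecule, `CC[C@@:6]1(C)[C:2](=O)[O:5]/[C:4]1=C\Br`, and it holds a four-membered ring. Two bonds form. C6-C4 joins the substituted end of ethylmethylketene to the central carbon of bromoketene, and C2-O5 joins the central carbon of ethylmethylketene to the oxygen of bromoketene. No bond is drawn as breaking outright. C6-C2 drops to a single bond, and C4-O5 drops to a single bond. O5 ends as the ring oxygen, and C2 ends as the carbonyl carbon of the lactone. C4 has a double bond outside the ring, to the carbon that bears the bromine, and that double bond is drawn with one defined geometry. C6 now carries four single bonds and is drawn with one defined configuration. A single level serves throughout, B3LYP-D3(BJ)/def2-SVP in the gas phase, for geometries and harmonic frequencies too; both reaction energies are taken between the separate, relaxed molecules of the two sides, the reactant side's energy being taken off the product side's; throughout this class two molecules become one; free energies are for ideal gases at 298.15 K, each species at 1 atm. This step's reaction energy: -36.6 kcal/mol in electronic energy, -18.8 kcal/mol in free energy; the correction is +17.8 kcal/mol. Two molecules end as one, so free motion has turned into vibration: the entropy term alone comes to +14.9 kcal/mol; zero-point energy and thermal enthalpy make up the other +2.9 kcal/mol of the correction. Class aside, over 22,021 computed steps in which two molecules become one, none larger than 28 non-hydrogen atoms, around a median of +18.1 kcal/mol, four in five of the corrections lie from +16.1 kcal/mol to +19.7 kcal/mol; so a step of no known class is estimated by its electronic reaction energy plus 18.1 kcal/mol, with 2.0 kcal/mol as the margin. That count is mostly of cycloadditions, though, and a whole class of any kind can lie outside its margin, often at about 15 kcal/mol. Counting this class alone, 134 steps give a median correction of +17.4 kcal/mol, four in five between +16.9 kcal/mol and +18.1 kcal/mol; this step lies inside that range. The finer rule puts the reaction energy in free energy of a further step of the class at its electronic reaction energy plus 17.4 kcal/mol, margin 0.7 kcal/mol, as far as that range reaches from the median; both margins are on the correction between the two kinds of energy, neither on the level's own error. This step by the coarser rule: -18.5 kcal/mol, against -18.8 kcal/mol from the calculation, a gap of 0.3 kcal/mol, inside that rule's margin of 2.0 kcal/mol. With the class known, -36.6 kcal/mol plus 17.4 kcal/mol comes to -19.2 kcal/mol, which leaves 0.4 kcal/mol to the computed -18.8 kcal/mol, inside the class's margin of 0.7 kcal/mol; of the two the rule by the count of molecules lands nearer.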